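For the step `FC(F)(F)c1ccc([N:6]=[N+:5]=[N-:7])cc1.C=[C:2]=[CH2:9]>>C=[C:2]1[N:6](c2ccc(C(F)(F)F)cc2)[N:5]=[N:7][CH2:9]1`, how high is the barrier at each level of theory applied to one set of optimised geometries, and how far does the number differ from level to level?

Two bonds have to be made: N6-C2 and N7-C9. Every atom-to-atom link drawn on the left is still there on the right. Among those links, N6-N5 drops to a single bond, and C2-C9 drops to a single bond. Reading the labels, N6 is the azide nitrogen that carries the aromatic ring with its trifluoromethyl group, N5 is the central nitrogen and N7 the terminal one. On the other molecule, C2 is the central carbon, with a double bond to each neighbour, and C9 is one of the two methylene ends. The drawn product has a ring of five atoms, N6, N5, N7, C9 and C2. The other methylene end stays outside that ring, bound to C2 by a double bond.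

The step drawn here, read from left to right, is a 1,3-dipolar cycloaddition of an azide to an alkene.

The saddle point and the minima on both sides were optimised at B3LYP-D3(BJ)/def2-SVP. At the saddle point the reacting atoms form a ring of five atoms. Each other level is a single point on those geometries. Which way does each single point shift the barrier, and by how much? And what is the barrier itself at each level?

Unless something else is named, barriers are counted from the separated molecules and given in electronic energy, in the gas phase, at B3LYP-D3(BJ)/def2-SVP. The first single point keeps the functional of the reference and takes another basis set. With B3LYP-D3(BJ)/def2-SVP as the reference, B3LYP-D3(BJ)/def2-TZVP//B3LYP-D3(BJ)/def2-SVP gives a barrier, counted from the separated molecules, that is 3.4 kcal/mol higher, in electronic energy in the gas phase. Next comes a level with another functional on that same basis set. With B3LYP-D3(BJ)/def2-SVP as the reference, PBE0-D3(BJ)/def2-TZVP//B3LYP-D3(BJ)/def2-SVP gives a barrier, counted from the separated molecules, that is 2.8 kcal/mol higher, in electronic energy in the gas phase. The remaining level differs from the reference in both its functional and its basis set. With B3LYP-D3(BJ)/def2-SVP as the reference, M06-2X/6-311+G(d,p)//B3LYP-D3(BJ)/def2-SVP gives a barrier, counted from the separated molecules, that is 5.5 kcal/mol higher, in electronic energy in the gas phase.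

Now the barriers themselves, in the same order. For the step as drawn, the calculation starts from a 15.5 kcal/mol barrier in electronic energy above the separated molecules at B3LYP-D3(BJ)/def2-SVP in the gas phase. The single point that keeps the functional yields an 18.9 kcal/mol barrier in electronic energy above the separated molecules at B3LYP-D3(BJ)/def2-TZVP//B3LYP-D3(BJ)/def2-SVP in the gas phase. Next in the order stands an 18.3 kcal/mol barrier in electronic energy above the separated molecules at PBE0-D3(BJ)/def2-TZVP//B3LYP-D3(BJ)/def2-SVP in the gas phase. The last single point delivers a 21.0 kcal/mol barrier in electronic energy above the separated molecules at M06-2X/6-311+G(d,p)//B3LYP-D3(BJ)/def2-SVP in the gas phase.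

One question remains open: what does the product side of this saddle point come to, measured against the two reactants? The level of the geometries returns a reaction energy that comes to -41.3 kcal/mol in electronic energy between the separate, relaxed molecules of the two sides at B3LYP-D3(BJ)/def2-SVP in the gas phase. The single point that keeps the functional brings a reaction energy that comes to -34.9 kcal/mol in electronic energy between the separate, relaxed molecules of the two sides at B3LYP-D3(BJ)/def2-TZVP//B3LYP-D3(BJ)/def2-SVP in the gas phase. Next in the order stands a reaction energy that comes to -44.4 kcal/mol in electronic energy between the separate, relaxed molecules of the two sides at PBE0-D3(BJ)/def2-TZVP//B3LYP-D3(BJ)/def2-SVP in the gas phase. The last single point delivers a reaction energy that comes to -43.2 kcal/mol in electronic energy between the separate, relaxed molecules of the two sides at M06-2X/6-311+G(d,p)//B3LYP-D3(BJ)/def2-SVP in the gas phase.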